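A: Here is the step: `[Pd+:4]<-1(<-[P:1](C)(c2ccccc2[P:3]1(C)C)C)[CH2:2][CH2:6]c1cc(C(=O)Nc2nn[nH]n2)c(c(c1OC)Br)OC(C)C>>[PdH+:4]<-1<-2(<-[P:1](c3c(cccc3)[P:3]1(C)C)(C)C)<-[CH:6](c1cc(C(=O)Nc3nn[nH]n3)c(c(Br)c1OC)OC(C)C)=[CH2:2]2`. Let us begin at the tetrazole ring and walk inward.

B: That ring carries an amide nitrogen, and the amide carbonyl sits on a benzene ring. The same ring holds an isopropoxy group, a bromine and a methoxy group.

A: Next comes C6, attached to that ring and carrying H6. From there the chain runs on to C2, and C2 is bonded to Pd4.

B: In kind, the step is a beta-hydride elimination at cationic palladium.

A: Where do the figures for this step come from?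

B: OrbMol v2 (a neural network potential) supplied both geometries and energies.

A: What else sits on the metal?

B: The ligands on Pd4 at the start include bis(dimethylphosphino)benzene. P1 and P3 each carry methyl groups, and both are attached to a benzene ring, which closes a chelate around Pd4.

A: Which atoms take part in the change?

B: As drawn, Pd4-H6 forms, and C6-H6 breaks; C6 joins Pd4 as part of the bound alkene.

A: What holds H6 before it moves?

B: At the start H6 and C6 are held by Pd4 in an agostic contact that is not drawn.

A: What stands opposite what around the metal?

B: At the start C2 stands across Pd4 from P3, at the end the former H6 from P1; rearranged forms were left out.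

A: Is there a charge on the complex?

B: The whole holds a single positive charge overall, and the counterion was left out.

A: And what came before this complex?

B: This is a single step of the cycle, from a complex taken as formed.

A: Walk me through the shape, beginning with the hydrogen.

B: At the start C6-H6 is 1.17 Å, at the transition state 1.69 Å. At the saddle point Pd4-H6 is 1.60 Å, at the end 1.58 Å. The angle C6-H6-Pd4 is 88° at the saddle point and 68° at the end.

A: Now the carbons.

B: Pd4-C6 is 2.38 Å at the start and 2.29 Å in the transition structure. At the transition state Pd4-C2 is 2.14 Å; it is 2.02 Å at the start and 2.29 Å at the end. C2-C6 goes from 1.51 Å through 1.41 Å in the transition state to 1.37 Å.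

A: And the phosphorus atoms?

B: Pd4-P3 passes from 2.34 Å through 2.28 Å at the saddle to 2.23 Å. Pd4-P1 is 2.30 Å in the transition state, against 2.22 Å at the start and 2.34 Å at the end.

A: How were the energies obtained?

B: OrbMol v2 approximates ωB97M-V/def2-TZVPD, and a small network taught at that level on similar steps corrected its electronic energies. The electronic energies hold no zero-point energy, while a hydrogen moves in this step.

A: How tall is the climb?

B: Gas-phase electronic energy is meant, measured from the starting minimum, except where stated. The step faces a 5.9 kcal/mol barrier in electronic energy. The path began from one starting conformer. The second minimum sits 2.6 kcal/mol above the first in electronic energy.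

A: And in free energy?

B: Thermal terms were taken from the potential without the correction. The climb then takes a free energy barrier of 4.7 kcal/mol at 298 K and one atmosphere (low modes treated after Grimme). In free energy at 298 K the end lies at 2.0 kcal/mol against the start.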